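How high is the barrier to turning the rings of this molecule past each other? Start from the drawing: `[cH:11]1cc(OC)c[c:9]([c:5]1-[c:6]1[n:1]([CH2:4]C=C)c(c2ccccc2[cH:3]1)=O)[CH:8]=[CH2:7]`. Both energies and geometries rest on a neural network potential named OrbMol v2. The moving bond is C6-C5, which joins the nitrogen-bearing ring of an isoquinolone to a benzene ring carrying a methoxy group. An allyl chain sits on N1, a vinyl group sits on C9, and the carbonyl sits on the ring carbon bonded to N1. No bond forms or breaks: this is a biaryl-type turn through the plane. Of the four atoms beside the axis, C3 bears a hydrogen, N1 bears a methylene carbon, C11 bears a hydrogen and C9 bears an alkene or imine carbon. Going through the plane brings N1 past C11 and C3 past C9.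

The forecaster saw only the drawing and the motion, and began with the groups flanking the moving bond. At the start, the forecaster reasoned, the allyl methylene and the vinyl group kept the rings far from coplanar, while some conjugation and a weak contact between the vinyl group and the lactam face stopped the twist just short of perpendicular. In the flat form the forecaster placed the bulky groups on opposite sides, with the allyl methylene passing the hydrogen on C11 and the vinyl group passing the hydrogen on C3, and judged this the easier passage, much like a biaryl with carbon groups set opposite each other. The carbonyl beside N1 pushed the allyl methylene toward the aryl ring, the forecaster thought, and the neighbouring hydrogen on the fused benzene ring stiffened the hydrogen on C3 against retreat, and both added to the cost. Relief came, in that thinking, from the vinyl group turning out of its ring plane, the allyl chain straddling C11 with its methylene hydrogens, and the central bond stretching as the rings bent. The lost conjugation of the vinyl group added a little back, and the forecaster weighed these effects against each other before settling on a barrier.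

Now the calculated path. Barriers start from the starting form, as gas-phase electronic energy, unless said otherwise. The step carries a barrier of 22.8 kcal/mol in electronic energy and 24.3 kcal/mol as the free energy of activation at 298 K (low modes after Grimme). One initial conformer lies behind the barrier. On the barrier in electronic energy the forecaster said 20.0 kcal/mol, which is 2.8 kcal/mol too low. End minus start is 0.9 kcal/mol in electronic energy, too little to call one the lower, and the free energy of the step at 298 K comes to 1.2 kcal/mol. The potential aims to copy ωB97M-V in def2-TZVPD. Follow the ring planes next. The angle between the two ring planes moves from about 80° through 12° at the top of the barrier to about 80°. On the twist at the start the forecaster said 76°, which is about 4° too narrow. Then look at the hydrogens that meet. Where N1 passes C11, H4···H11 closes to 1.86 Å at the top of the barrier. At the top of the barrier, where C3 meets C9, H3···H8 is down to 1.96 Å. At the top of the barrier C6-C5 measures 1.51 Å; it is 1.49 Å in the starting form and 1.49 Å in the final form. The angle C3-C6-C5 goes from 121° through 120° at the top of the barrier to 121°. The dihedral angle N1-C6-C5-C9 is 162° at the top of the barrier. C9-C8 turns as well on the way. The passage with N1 facing C9 was not computed.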